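The question is which bonds change in the step `CO[c:7]1nc[cH:6][n:3][n:8]1.FC(F)(F)c1ccc([C:1]#[CH:5])cc1>>CO[c:7]1nc[cH:6][c:1](-c2ccc(C(F)(F)F)cc2)[cH:5]1.[N:3]#[N:8]`, and how high its barrier stands. The ring of `CO[c:7]1nc[cH:6][n:3][n:8]1` holds three nitrogen atoms and three carbon atoms, with N3 and N8 adjacent. C7 carries a methoxy group and stands between N8 and the unlabelled ring nitrogen. C6, across the ring from C7, carries a hydrogen and stands between N3 and the remaining ring carbon. The alkyne `[CH:5]#[C:1]c1ccc(C(F)(F)F)cc1` has its triple bond between C1 and C5: C5 carries a hydrogen, and C1 carries a phenyl ring with a trifluoromethyl group in the para position. The step drawn here, read from left to right, is a Diels-Alder reaction of a triazine or pyridazine with an alkyne in which dinitrogen leaves in the same kinetic step. From the saddle point the path followed at this level leads down to the aromatic ring and dinitrogen and passes the bicyclic adduct's geometry without stopping at a minimum. Two bonds form: C7-C5 joins the hydrogen-bearing alkyne carbon to the methoxy-bearing ring carbon, and C6-C1 joins the aryl-bearing alkyne carbon to the hydrogen-bearing ring carbon. Two bonds break, C7-N8 and N3-C6, and these losses release N3 and N8 as dinitrogen, `[N:3]#[N:8]`. In the pyridine `CO[c:7]1[cH:5][c:1](-c2ccc(C(F)(F)F)cc2)[cH:6]cn1`, C5 and C1 stand where N8 and N3 stood, so the new six-membered ring has one nitrogen; C7 now bears the methoxy group and a bond to C5, C6 a hydrogen and a bond to C1, C1 the aryl ring, and C5 a hydrogen. On geometries from B3LYP-D3(BJ)/def2-SVP throughout: electronic energies in the gas phase, with barriers from the separated molecules. This step's barrier reads 23.7 kcal/mol at B3LYP-D3(BJ)/def2-SVP and 26.9 kcal/mol at B3LYP-D3(BJ)/def2-TZVP, a move by +3.2 kcal/mol. In its class the 296 steps computed alike have a median move of +3.5 kcal/mol; eight of ten are found in the span from +2.7 kcal/mol to +5.0 kcal/mol: this step lies inside that span. For a next step computed alike, put the B3LYP-D3(BJ)/def2-TZVP barrier at the B3LYP-D3(BJ)/def2-SVP barrier plus the class's median, allowance 1.5 kcal/mol: eight of ten or more of the steps counted came within the allowance. With no median added, this step's two barriers, 23.7 kcal/mol and 26.9 kcal/mol, are 3.2 kcal/mol apart; with the median added the sum reads 27.2 kcal/mol and misses by 0.3 kcal/mol: within the allowance. This step does not belong to the 296 steps counted.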